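`[Cl:6][C:3][Cl:7].COC(OC)[C:4]#[CH:2]`

C3-C2 and C3-C4 are the bonds to be made in `[Cl:6][C:3][Cl:7].COC(OC)[C:4]#[CH:2]>>COC(OC)[C:4]1=[CH:2][C@:3]1([Cl:6])[Cl:7]`.

As drawn, from left to right, this step is an addition of a singlet carbene to an alkyne (a cyclopropene forms).

What are the two molecules on the reactant side? One is the carbene `[Cl:6][C:3][Cl:7]`, in which C3 carries the two chlorine atoms Cl6 and Cl7 and has no further neighbour. The other is the alkyne `[CH:2]#[C:4]C(OC)OC`. Its triple bond joins C2 and C4. C2 is the terminal carbon and bears a hydrogen atom, while C4 bears a carbon that holds two methoxy groups and one hydrogen atom.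

What stands on the product side? There is one molecule, the cyclopropene `COC(OC)C1=CC1(Cl)Cl`, which has a three-membered ring.

Which bonds are new, and what is gone? The new bonds are C3-C2 and C3-C4, and they join the carbene carbon to both alkyne carbons. What is gone is one of the three links between C2 and C4: that pair is drawn with a triple bond in the alkyne and a double bond in the ring. Both molecules of the reactant side keep all their atoms in the product.

What sits at the ring atoms? C3 has four neighbours: C2, C4, Cl6 and Cl7. C2 bears the hydrogen atom, and C4 bears the carbon with the two methoxy groups.

A reaction energy is the difference between the separate, relaxed molecules of the two sides; one set of geometries, optimised at B3LYP-D3(BJ)/def2-SVP, serves both levels; the comparison is of electronic energies in the gas phase.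

This step's reaction energy reads -71.9 kcal/mol at B3LYP-D3(BJ)/def2-SVP and -63.5 kcal/mol at B3LYP-D3(BJ)/def2-TZVP: the reaction energy shifts by +8.4 kcal/mol.

Among the 239 steps counted for this class, the same change of level shifts the reaction energy by +8.1 kcal/mol in the median, by +6.8 kcal/mol to +9.2 kcal/mol in eight of ten; this step, one of those counted, lies inside that span.

Given a further step of the class, add 8.1 kcal/mol to the value at B3LYP-D3(BJ)/def2-SVP, and the result estimates that step's reaction energy at B3LYP-D3(BJ)/def2-TZVP, allowing 1.3 kcal/mol, that span's farthest reach from its median; the margin tells how well the one level can stand in for the other in this class, not how accurate either is.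

On this step: -71.9 kcal/mol plus 8.1 kcal/mol gives -63.8 kcal/mol, where B3LYP-D3(BJ)/def2-TZVP gives -63.5 kcal/mol, 0.3 kcal/mol away, inside the margin.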